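`[BH3-:4][NH3+:9].COC[C:3](c1ccncc1)=[O:2]>>[BH2:4][NH2:9].COC[C@@H:3](c1ccncc1)[OH:2]`

`[BH3-:4][NH3+:9].COC[C:3](c1ccccc1Cl)=[O:2]>>[BH2:4][NH2:9].COC[C@@H:3](c1ccccc1Cl)[OH:2]`

The pair shown is made of two reactions of a single class: from left to right as drawn, a transfer of two hydrogens from an amine borane to a carbonyl group each time.

Both reactions start from the same amine borane, `[BH3-:4][NH3+:9]`, and end in the same boron-nitrogen molecule, `[BH2:4][NH2:9]`; in both, the carbonyl carbon C3 of the ketone on the left-hand side bears a methoxymethyl group. The left-hand side of the 4-pyridyl member holds the ketone `COC[C:3](c1ccncc1)=[O:2]`, and its right-hand side holds the secondary alcohol `COC[C@@H:3](c1ccncc1)[OH:2]`. The 2-chlorophenyl member has the ketone `COC[C:3](c1ccccc1Cl)=[O:2]` on the left and the secondary alcohol `COC[C@@H:3](c1ccccc1Cl)[OH:2]` on the right. The right-hand side of each reaction has two bonds that the left-hand side lacks: H9-O2 and H4-C3. Two bonds of the left-hand side are gone: H9-N9 and B4-H4. C3-O2 drops to a single bond. The formal charges drawn on B4 and N9 are absent on the right, and C3 is a stereocentre there. The one group changed is the aromatic ring on C3, and on both sides it is bonded directly to that atom, whose bonds change. In the 2-chlorophenyl member the chlorine stands ortho to the ring carbon bonded to C3; in the 4-pyridyl member the ring nitrogen stands para to that carbon.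

In the solvent model no structure is relaxed again: reactants and products stand as optimised in the gas phase; two reaction energies within 1.0 kcal/mol of each other are too close to call; otherwise the more negative one is named as the lower; the reaction energies compared are electronic ones, from the single level B3LYP-D3(BJ)/def2-SVP; for both members the reaction energy is taken between the separate, relaxed molecules of the two sides, right-hand side less left-hand side.

For the reaction energy in the gas phase the calculation returns -21.5 kcal/mol for the 4-pyridyl member and -24.9 kcal/mol for the 2-chlorophenyl member: a difference of 3.4 kcal/mol, and the 2-chlorophenyl member lies lower.

The 4-pyridyl member has a reaction energy of -11.1 kcal/mol in a conductor-like polarizable continuum model of acetonitrile, the 2-chlorophenyl member one of -13.1 kcal/mol; the 2-chlorophenyl member's reaction energy is the lower of the two, by 2.0 kcal/mol.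

The 2-chlorophenyl member's reaction energy less the 4-pyridyl member's equals the energy of an exchange on paper, in which the 2-chlorophenyl member's reaction runs forwards and the 4-pyridyl member's backwards.

From the gas phase to the conductor-like model of acetonitrile, +10.4 kcal/mol is the shift of the 4-pyridyl member's reaction energy and +11.8 kcal/mol that of the 2-chlorophenyl member's; the difference between the two changes by 1.4 kcal/mol, from -3.4 kcal/mol to -2.0 kcal/mol.

The count for this class covers 271 pairs built from 249 reactions: this change of medium shifts a reaction energy by 10.4 kcal/mol and the difference within a pair by 0.6 kcal/mol, median sizes; in eight pairs out of ten the difference changes by at most 1.3 kcal/mol; ranking is possible in the gas phase for 198 pairs: in the conductor-like model of acetonitrile the ranking comes out the same in 183, opposite in 1, too close to call in 14; that count includes this pair.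

Given a further pair from this class, the difference in the conductor-like model of acetonitrile can be put equal to the one in the gas phase, a rule that is off by 1.3 kcal/mol or less eight times out of ten; of the 198 ranked pairs the ranking survives in 183; the 0.6 kcal/mol of a difference compares with 10.4 kcal/mol for a reaction energy on its own: at least double; agreement between the two settings is counted; the accuracy of the continuum model is a separate matter.

Carried over unchanged, this pair's difference would be off by 1.4 kcal/mol, outside the 1.3 kcal/mol allowed; and the 2-chlorophenyl member keeps the lower reaction energy from the gas phase to the conductor-like model of acetonitrile.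

How often such an estimate holds was counted on some computed cases of the class; for further cases it may hold less often.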